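`COC[N:9]=[N+:8]=[N-:1].FC(F)(F)OC[C:4]#[CH:2]`

We have one change on the board, and it sits on N9. In the methoxymethyl member that nitrogen is bonded to a methylene carbon, drawn in full as `COC[N:9]=[N+:8]=[N-:1].FC(F)(F)OC[C:4]#[CH:2]>>COC[n:9]1[n:8][n:1][cH:2][c:4]1COC(F)(F)F`. In the 3-fluorophenyl member it is bonded to a ring carbon of an aromatic ring with the fluorine at the meta position, drawn as `Fc1cccc([N:9]=[N+:8]=[N-:1])c1.FC(F)(F)OC[C:4]#[CH:2]>>Fc1cccc(-[n:9]2[n:8][n:1][cH:2][c:4]2COC(F)(F)F)c1`. The partner `[CH:2]#[C:4]COC(F)(F)F` stays the same throughout: C2 carries its hydrogen, and C4 carries the chain that ends in the trifluoromethyl group.

Now let us read the reacting atoms. Two bonds form, N9-C4 and N1-C2, and they close the ring of the product. The varied group therefore stands directly on an atom that gains a bond, while N8 lies between N9 and N1. That leaves us some open questions. What does swapping the group do to the barrier? Does anything change at N9 itself? And does anything reach across to N1 and the bond forming there?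

We take the barrier next. The setting, unless another is named: electronic energy, ωB97M-V/def2-TZVP//B3LYP-D3(BJ)/def2-SVP, the gas phase, with a barrier measured from the separated molecules. In the calculation, going from the methoxymethyl member to the 3-fluorophenyl member raises the barrier in electronic energy above the separated molecules at ωB97M-V/def2-TZVP//B3LYP-D3(BJ)/def2-SVP in the gas phase by 1.6 kcal/mol, from 16.7 kcal/mol to 18.3 kcal/mol.

Now we turn to the two transition states, and we need our convention for them: charges are IAO charges and bond orders are Wiberg bond orders in the IAO basis, at B3LYP-D3(BJ)/def2-SVP. As for their position on the path, the transition state is early in both members. We begin with N9-C4, the bond on the atom that carries the group, and then cross the board to N1-C2. For the pair of bonds, N1-C2 and N9-C4 are about equally far along at the transition state of the methoxymethyl member. Setting the members side by side, the two members are about the same in the share of its change in bond order that N9-C4 has made, the share of its change in bond order that N1-C2 has made, the charge on N1, the charge on C4 and the charge on C2, all at the transition state.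

That leaves N9 itself, the atom we changed. Here the computed structures give a contrast: the charge on N9 at the transition state of the methoxymethyl member, -0.23 e, is more negative than that at the transition state of the 3-fluorophenyl member, -0.19 e.

Where does each step end up, once the ring has closed? On that question, the reaction energy in electronic energy between the separate, relaxed molecules of the two sides at ωB97M-V/def2-TZVP//B3LYP-D3(BJ)/def2-SVP in the gas phase for the methoxymethyl member, -77.4 kcal/mol, is lower than that for the 3-fluorophenyl member, -73.3 kcal/mol.

We close the board with one comparison of the pair: the barrier in electronic energy above the separated molecules at B3LYP-D3(BJ)/def2-SVP in the gas phase for the methoxymethyl member, 9.5 kcal/mol, is lower than that for the 3-fluorophenyl member, 11.8 kcal/mol.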